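How high is the barrier when this rhodium hydride meets its alkene? Look at the step first: `[RhH:4]<-1(<-[C-]#[O+])(<-[P](C(C)(C)C)(C(C)(C)C)C(C)(C)C)(<-[C-:1]#[O+])<-[CH2:5]=[CH:3]1CNc1nc(c2c([nH]nc2)n1)Nc1ccc(F)cc1>>[Rh:4]([C@@H:3](CNc1nc2[nH]ncc2c(Nc2ccc(F)cc2)n1)[CH3:5])(<-[C-]#[O+])(<-[P](C(C)(C)C)(C(C)(C)C)C(C)(C)C)<-[C-:1]#[O+]`. As drawn, the step is an insertion of an alkene into a rhodium-hydrogen bond that gives the branched alkyl. Arrows in the drawing mark atoms through which ligands lend electrons to the metal, and neighbouring carbons with arrows are held side-on as one unit. The source of both energies and geometries is a neural network potential, OrbMol v2. At the start Rh4 carries tri-tert-butylphosphine and two carbon monoxide ligands. Rh4 also carries H4, and the terminal alkene C3-C5 rests on the metal side-on. The arm on C3 runs through a methylene and an amine nitrogen to a pyrimidine ring fused to a pyrazole, and that ring system carries a second amine leading to a fluorophenyl ring. At the start the alkene lies across the line from Rh4 to H4, so its turn is part of the climb. By the drawing, C5-H4 forms, and Rh4-H4 and Rh4-C5 break.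

The forecast came first, from a forecaster given a note on the starting form, the drawing and the kind of step, and no number. It read Rh4 as a crowded hydride whose carbon monoxides left the metal fairly electron-poor and the hydride mobile, with the electron-rich phosphine partly offsetting this, and it judged the side-on hold of the alkene not especially strong. It split the barrier into parts: the alkene had to turn into the plane of the metal-hydrogen bond, losing some back-bonding and pushing C3 towards the phosphine, and then H4 had to shift to C5. That shift it thought intrinsically easy, but placing the metal on the more hindered carbon brought the long heterocyclic arm near the tert-butyl groups, so it expected a moderate barrier, above that for a small phosphine. For the overall energy it weighed a metal-hydrogen bond and an alkene hold against a carbon-hydrogen bond and a metal-alkyl bond, with crowding relieved but a strained secondary alkyl and an open site only partly repaid by a weak contact, and it settled on slightly downhill. At the saddle point it pictured a tight arrangement with H4 still strongly held by Rh4, Rh4-H4 stretched only slightly and C5-H4 still long.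

Now the calculation. OrbMol v2 aims to copy ωB97M-V/def2-TZVPD, and a small network trained at that level on similar steps corrected the electronic energies. One arrangement of the ligands was computed. Numbers mean gas-phase electronic energy, measured from the starting form. The step takes a climb of 16.1 kcal/mol to the saddle point. The barrier rests on a single initial conformer. The guess for the barrier, 13.0 kcal/mol, was 3.1 kcal/mol too low. Counted from the start, the final form is 1.5 kcal/mol lower, and the final form faces a return barrier of 17.6 kcal/mol. The guess of -2.0 kcal/mol for end minus start was 0.5 kcal/mol too low. Electronic energies hold no zero-point energy, while a hydrogen moves in this step. The other steps of the cycle were not calculated.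

Now the geometry. At the transition state Rh4-C5 stands at 2.25 Å, and Rh4-C3 is 2.13 Å at the saddle. At the transition state C3-C5 measures 1.43 Å; it is 1.39 Å at the start and 1.53 Å at the end. At the transition state Rh4-C1 measures 1.95 Å; it is 1.92 Å at the start and 1.86 Å at the end. At the transition state the angle Rh4-H4-C5 comes to 90°, and at the saddle point the angle C3-Rh4-H4 comes to 73°. At the transition state C5-H4 is 1.55 Å, at the end 1.09 Å. For C5-H4 at the transition state the guess was 1.68 Å, 0.13 Å too long. Rh4-H4 is 1.54 Å at the start and 1.61 Å at the transition state. On Rh4-H4 at the saddle the forecaster said 1.63 Å, which is 0.02 Å too long.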